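The bonds to be made and broken can be read straight off the labels in `Clc1ccc([CH:2]=[N+:5]=[N-:8])cc1.C[C:4]1=[CH:7]C1>>C[C@:4]12C[C@H:7]1[C@@H:2](c1ccc(Cl)cc1)[N:5]=[N:8]2`. Two bonds form: C2-C7 and N8-C4. No bond breaks outright, and every heavy atom of the two starting molecules ends up in the product `C[C@]12C[C@H]1[C@@H](c1ccc(Cl)cc1)N=N2`.

Take the diazo compound `[N-:8]=[N+:5]=[CH:2]c1ccc(Cl)cc1`. Its chain runs from C2 through N5 to N8, with a para-chlorophenyl group and a hydrogen on C2. As drawn, N5 carries the plus charge and N8 the minus charge, and C2-N5 and N8-N5 are both double bonds. The cyclopropene `C[C:4]1=[CH:7]C1` brings its ring double bond, C7-C4. C4 carries the methyl group, C7 carries a hydrogen, and a methylene closes the three-membered ring.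

The two ends of the chain, C2 and N8, are the atoms that bond to the two carbons of that double bond. C2 bonds to C7, the carbon with the hydrogen, and N8 bonds to C4, the carbon with the methyl group. Both new bonds are made in the same step, and at the saddle point the reacting atoms form a ring of five atoms: C2, N5, N8, C4 and C7.

On the way to the product, C2-N5 drops to a single bond and C7-C4 drops to a single bond. N8-N5 is drawn double on both sides of the arrow, and the formal charges on N5 and N8 are gone in the product. C2 ends as a ring carbon holding the aryl group, a hydrogen, N5 and C7. The three-membered ring stays in place, now fused along C7-C4 to a new ring that holds the nitrogen pair. C4, C7 and C2 are stereocentres as drawn.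

How high is the barrier to this ring closure?

No structure was relaxed in a solvent: each number there rests on single points at the gas-phase geometries and is set against the gas phase; energies are electronic, at B3LYP-D3(BJ)/def2-SVP, the barrier counted from the complex of the two partners; 0.5 kcal/mol or less counts as about the same. For this cycloaddition the calculation finds a barrier of 13.4 kcal/mol in the gas phase. The chlorophenyl group on C2 and the methyl group on C4 stay attached throughout. In the conductor-like model acetonitrile raises the barrier by 0.3 kcal/mol and toluene raises it by 0.2 kcal/mol: both count as about the same as in the gas phase. In SMD acetonitrile raises the barrier by 0.2 kcal/mol and toluene raises it by 0.1 kcal/mol: both count as about the same as in the gas phase. The conductor-like model and SMD lie within 0.5 kcal/mol of each other in the barrier, for each solvent. Charges are IAO charges. The labelled atoms are C2, the carbon with the chlorophenyl group, N5 and N8 of the diazo unit, and C4 and C7 of the cyclopropene double bond; at them C2-C7 forms, N8-C4 forms, C2-N5 and C7-C4 each drop to a single bond, and N8-N5 is the bond drawn double on both sides. At the transition state the labelled atoms bear 0.22 e less charge, signs aside, than at the reactant end of the path. Of every 100 steps computed alike whose labelled atoms bear over 0.10 e less charge, signs aside, at the transition state, acetonitrile in the conductor-like model lowers the barrier in 31, leaves it about the same in 36 and raises it in 33: this step is one of the 36 with about the same barrier; in SMD acetonitrile leaves this step's barrier about the same.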